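`O=[C:9]1[O:8][CH2:5][CH:1]=[CH:3][C@H:7]1C(F)F>>O=[C:9]=[O:8].FC(F)/[CH:7]=[CH:3]\[CH:1]=[CH2:5]`

`O=[C:9]1[O:8][CH2:5][CH:1]=[CH:3][C@H:7]1C(F)(F)F>>O=[C:9]=[O:8].FC(F)(F)/[CH:7]=[CH:3]\[CH:1]=[CH2:5]`

Each of the two reactions drawn here, read from left to right, is a retro-hetero-Diels-Alder loss of carbon dioxide from a 3,6-dihydro-2-pyranone to a diene.

The difluoromethyl member and the trifluoromethyl member start from the same six-membered ring, a cyclic ester that runs C9, O8, C5, C1, C3, C7 and back to C9. C9 is the carbonyl carbon, O8 the ring oxygen and C5 a methylene carbon, and the ring's carbon-carbon double bond joins C1 and C3. In both members two ring bonds break, C7-C9 and C5-O8, and no new bond appears between atoms that were apart. The other four ring bonds stay in place and change their order: C3-C1 drops to a single bond, while C7-C3, C1-C5 and O8-C9 each rise to a double bond. C9 leaves with its two oxygens as carbon dioxide. The other product is a four-carbon diene, C5, C1, C3, C7, with a methylene end at C5. The one group that is changed sits directly on C7, a reacting atom that loses its bond to C9. It is a difluoromethyl group in the difluoromethyl member and a trifluoromethyl group in the trifluoromethyl member, and in each diene it stays on C7, at the end of the chain opposite C5.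

All barriers here come from one level, B3LYP-D3(BJ)/def2-SVP, in the gas phase; gaps of 1.0 kcal/mol or less are left uncalled; for either member a barrier is the height above the reactant at its lowest located minimum; the geometries come from B3LYP-D3(BJ)/def2-SVP for both kinds of energy, the harmonic frequencies from the same level; a zero-point-corrected energy holds the electronic energy and the zero-point energy of the harmonic vibrations.

In electronic energy the calculation gives 47.8 kcal/mol for the difluoromethyl member and 46.2 kcal/mol for the trifluoromethyl member, a gap of 1.6 kcal/mol with the trifluoromethyl member as the lower.

In the zero-point-corrected energy one finds a barrier of 45.3 kcal/mol for the difluoromethyl member and of 43.5 kcal/mol for the trifluoromethyl member; the trifluoromethyl member's is the lower by 1.8 kcal/mol.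

From electronic energy to the zero-point-corrected energy the difluoromethyl member's barrier moves by -2.5 kcal/mol and the trifluoromethyl member's by -2.7 kcal/mol; the gap between the two, counted as the trifluoromethyl member's barrier less the difluoromethyl member's, changes from -1.6 kcal/mol to -1.8 kcal/mol, by 0.2 kcal/mol.

Taking the counted pairs of the class together, 387 pairs of 306 reactions, the same change of the kind of energy moves a barrier by 2.5 kcal/mol in the median and a pair's gap by 0.1 kcal/mol, sizes without sign; eight of ten gaps move by 0.4 kcal/mol or less; 267 of the pairs have a gap that is called in electronic energy: in the zero-point-corrected energy the order is kept in 257 of these, turned round in none and too close to call in 10; this pair is one of those counted.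

When a further pair of the class is taken up, take the gap in electronic energy as the estimate of the gap in the zero-point-corrected energy, usually to within 0.4 kcal/mol; against a gap's 0.1 kcal/mol, a barrier's own median move is 2.5 kcal/mol: twice as much or more; what is counted is how the change of the kind of energy carries through a pair, not the error of the harmonic treatment.

This pair's own move of the gap, 0.2 kcal/mol, lies within the 0.4 kcal/mol of eight in ten; and the order stands: the lower barrier is the trifluoromethyl member's in electronic energy and in the zero-point-corrected energy.

How often such an estimate holds was counted on some computed cases of the class; for further cases it may hold less often.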